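Which bonds have to be made, and which broken, in `COC(=O)C[N:5]=[N+:2]=[N-:8].FC(F)C[C:4]#[CH:3]>>COC(=O)C[n:5]1[n:2][n:8][cH:3][c:4]1CC(F)F`?

The step drawn here, read from left to right, is a 1,3-dipolar cycloaddition of an azide to an alkyne.

N5-C4 and N8-C3 are the two bonds that form. No bond is drawn as breaking. C4-C3 is drawn as a triple bond on the left and as a ring bond on the right. N5-N2 and N2-N8 are each drawn as a double bond on the left and as a ring bond on the right.

What are the two molecules? `COC(=O)C[N:5]=[N+:2]=[N-:8]` is methyl azidoacetate, with the chain N5, N2, N8 carrying a formal positive charge on N2 and a formal negative charge on N8. `C#CCC(F)F` is a terminal alkyne.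

What sits at the reacting atoms? N5 carries a methylene group bonded to the carbonyl carbon of the methyl ester. C3 carries one hydrogen. C4 carries a methylene group bonded to a carbon with two fluorines and one hydrogen.

What does the product look like? `COC(=O)C[n:5]1[n:2][n:8][cH:3][c:4]1CC(F)F` is a five-membered triazole ring, running N5, N2, N8, C3, C4, and its two substituents stand on the neighbouring atoms N5 and C4.

A barrier is counted from the separated molecules; the barriers told here are electronic energies, all at B3LYP-D3(BJ)/def2-SVP; every structure stays as optimised in the gas phase; a solvent model changes the energy alone.

For this step the calculation gives a barrier of 11.7 kcal/mol in the gas phase and of 14.8 kcal/mol in a conductor-like polarizable continuum model of acetonitrile: the change of medium shifts the barrier by +3.1 kcal/mol.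

Taking the 486 counted steps of the class together, a median shift of +2.0 kcal/mol is found, and a span of +1.0 kcal/mol to +3.1 kcal/mol for eight of ten; this step belongs to those counted and lies at the upper edge of that span.

When a further step of the class is taken up, the barrier in the gas phase plus 2.0 kcal/mol serves as the estimate of the one in the conductor-like model of acetonitrile, plus or minus 1.1 kcal/mol (so far does the span reach from its median); the margin tells how well the one medium's barrier can stand in for the other's, nothing on the continuum model's accuracy; with 1.1 kcal/mol of margin on 2.0 kcal/mol, eight cases of ten share the sign of the shift, while its size runs from +1.0 kcal/mol to +3.1 kcal/mol.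

For the step at hand, 11.7 kcal/mol plus 2.0 kcal/mol gives 13.7 kcal/mol; the barrier computed in the conductor-like model of acetonitrile is 14.8 kcal/mol; the two lie 1.1 kcal/mol apart, inside the margin; had nothing been added, 3.1 kcal/mol would lie between the two. B3LYP-D3(BJ)/def2-SVP puts this step's gas-phase barrier too low: on the same geometries ωB97M-V/def2-TZVP gives 19.3 kcal/mol.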